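Formyl group on one side of the nitrogen, methyl group on the other, and one hydrogen on the nitrogen itself: that is the reactant, and the reaction as drawn is `O=[CH:3][NH:2][CH3:9]>>[NH:2]=[CH2:9].O=[CH2:3]`. The steps of its class are taken from two public data sets and computed anew: those in which the same pattern of bonds between the same elements forms, breaks and changes in order.

The reactant is formamide with a methyl group on nitrogen, `[CH3:9][NH:2][CH:3]=O`, a neutral molecule with no ring, and it gives two neutral molecules, methanimine `[CH2:9]=[NH:2]` and formaldehyde `[CH2:3]=O`. Going through the reacting atoms: C3 is the formyl carbon and bears the doubly bonded oxygen, its own hydrogen and N2. N2 is the amide nitrogen, bonded to C3 and C9, and bears one hydrogen. C9 is the methyl carbon and bears three hydrogens, one of which is H9. Beyond these hydrogens and that oxygen there is no substituent on C3, N2 or C9.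

One bond forms and two break. N2-C3 breaks, and the amide link is lost. C9-H9 breaks and C3-H9 forms: H9 passes from the methyl carbon to the formyl carbon, two atoms that both sit on N2. C9-N2 rises to a double bond. New in the products: C3 bears two hydrogens beside its oxygen, and N2, still carrying its hydrogen, is doubly bonded to C9, which keeps two hydrogens. At the saddle point C3, N2, C9 and H9 make up a ring of four atoms.

Electronic energies in the gas phase, barriers from the minimum at the reactant end of the path; both levels on geometries from B3LYP-D3(BJ)/def2-SVP. This step's barrier is 92.6 kcal/mol at B3LYP/def2-SVP and 92.4 kcal/mol at B3LYP-D3(BJ)/def2-SVP: it moves by -0.2 kcal/mol. Of its class 86 steps are computed alike: for them that move has a median of -0.3 kcal/mol, and eight of ten lie between -0.7 kcal/mol and +0.2 kcal/mol: this step lies inside that span. The class's median move, -0.3 kcal/mol, is small: what counts on a next step of this class computed alike is the allowance: the barrier at B3LYP/def2-SVP with the median added came within 0.5 kcal/mol of the barrier at B3LYP-D3(BJ)/def2-SVP in eight of ten or more of these steps. For this step the sum is 92.3 kcal/mol and the barrier at B3LYP-D3(BJ)/def2-SVP 92.4 kcal/mol: 0.1 kcal/mol apart, within the allowance; without the median added the miss is 0.2 kcal/mol; this step is one of the 86 steps counted.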